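Question: for the rearrangement `[H]/N=[CH:8]/[C@H:1](C)[C:3](N)=[O:4]>>[H]/N=[CH:8]/[O:4]/[C:3](N)=[CH:1]/C`, how high is the barrier, how long are the two changing bonds at the saddle point, and where on the path does that saddle point lie?

The forecaster thought at once of a shift of one carbon group across a unit of three atoms. In the reactant `[H]/N=[CH:8]/[C@H:1](C)[C:3](N)=[O:4]` the iminomethyl carbon C8 is bonded to C1, the carbon that also carries the methyl group and the amide carbon C3. In the product `[H]/N=[CH:8]/[O:4]/[C:3](N)=[CH:1]/C` the same C8 is bonded to O4, the former carbonyl oxygen. C8-O4 forms and C1-C8 breaks. As drawn, C1-C3 rises to a double bond and C3-O4 drops to a single bond. No hydrogen moves. The reacting atoms C8, C1, C3 and O4 close a ring of four atoms at the transition state.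

The forecaster pictured C8 as a bridge that would be bonded in part to C1 and to O4 at once. It reasoned that a migrating carbon with three neighbours could not easily invert. It also thought that the amide carbonyl would resist giving up its conjugation. The forecaster argued that the imine nitrogen on C8 and the amino group on C3 might take up some developing charge, but it thought that neither would remove the basic difficulty of the tight ring. From this it expected a barrier of the kind that thermal shifts of the forbidden type would show.

On the geometry, the forecaster reasoned that the breaking bond should be stretched beyond its normal length. The forming bond was expected to stand somewhat closer than the breaking one, because the forecaster thought of it as the shorter type of bond once complete. On the position, the forecaster judged that trading a strong carbonyl and a carbon-carbon single bond for a carbon-oxygen single bond and a carbon-carbon double bond should cost energy. It concluded that the saddle point would look like the product and would come late.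

Now the calculation, beginning with the geometry of the ring. The bond that opens starts with C1-C8 measuring 1.52 Å at the reactant end of the path, and the optimised saddle point has C1-C8 measuring 2.04 Å at the transition state. The forecast of 2.05 Å for C1-C8 is 0.01 Å longer than the calculated value and counts as a hit. The other side of the bridge is the contact from C8 to the oxygen, for which the same structure has C8-O4 measuring 1.66 Å; the finished bond ends with C8-O4 measuring 1.34 Å at the product end of the path. For this distance, the blind forecast of 1.95 Å for C8-O4 at the transition state is 0.29 Å longer than the calculated value.

The energy comes next, and its convention has to be fixed beforehand: the level is B3LYP-D3(BJ)/def2-SVP in the gas phase and the energies are given in electronic energy, unless something else is named; a barrier is counted from the minimum at the reactant end of the path. Passing through the ring of four atoms costs a barrier of 73.3 kcal/mol in electronic energy above the minimum at the reactant end of the path at B3LYP-D3(BJ)/def2-SVP in the gas phase. The blind forecast of 48.0 kcal/mol for the barrier in electronic energy above the minimum at the reactant end of the path at B3LYP-D3(BJ)/def2-SVP in the gas phase lies 25.3 kcal/mol under the calculated value. The product end is reached with a reaction energy in electronic energy between the minima at the two ends of the path at B3LYP-D3(BJ)/def2-SVP in the gas phase that comes to 22.7 kcal/mol.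

What remains is where the saddle point lies between the two ends, which is read from the bond orders; charges are IAO charges and bond orders are Wiberg bond orders in the IAO basis. In the bridge the calculation finds a C8-O4 bond order of 0.59 at the transition state and a C1-C8 bond order of 0.42. Set against their whole change, C8-O4 has made 54% of its change in bond order, and C1-C8 has made 58% of its change in bond order. The two bonds that only change their order show a C1-C3 bond order of 1.19 and a C3-O4 bond order of 1.25. On average the two forming and breaking bonds stand at 56% of their change in bond order. On the position of the saddle point, the blind forecast that the transition state would be late does not hold: the saddle point is central.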